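`C[C@H:1]([O:4][CH:6]=[CH2:3])[CH:8]=[CH2:7]`

Bonds to make and break: C3-C7 forms and O4-C1 breaks. Around them, C6-O4 rises to a double bond, C1-C8 rises to a double bond, C3-C6 drops to a single bond and C8-C7 drops to a single bond. That is the whole bond list for this step, so it's worth keeping the atoms straight.

The reactant, with labels: `C[C@H:1]([O:4][CH:6]=[CH2:3])[CH:8]=[CH2:7]`. O4 is the bridge of the molecule, with C1 on one side and C6 on the other. C6 is a CH carbon joined by its double bond to C3, a methylene end, and these two carbons make up the vinyl group on oxygen. C1 is the stereocentre as drawn, and it carries a hydrogen, a methyl group, O4 and C8. C8 is another CH carbon, joined by its double bond to C7, the second methylene end. So the two atoms that get linked are the two terminal methylene carbons, C3 and C7. The methyl group on C1 is the one substituent other than hydrogen on any reacting atom. At the transition state, C1, O4, C6, C3, C7 and C8 form a ring of six atoms, and its shape is a boat.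

The product, with labels: `C/[CH:1]=[CH:8]/[CH2:7][CH2:3][CH:6]=[O:4]`. It is an open chain of six carbons with an aldehyde at one end and the methyl group at the other. C6 is now the aldehyde carbon, still with its hydrogen, and O4 is the carbonyl oxygen at the end of the chain. C3 and C7 are two neighbouring methylene groups in the middle. The methyl group stays on C1, which is now a CH carbon of the alkene and no longer a stereocentre. The alkene is drawn with the methyl group and C7 on opposite sides.

As drawn, this reaction is a Claisen-type [3,3]-sigmatropic rearrangement of an allyl vinyl or allyl aryl ether, sulfide or amine; a card of that class is counted over 42 such reactions that we have computed ourselves, each with a path that joins its two ends; all of them are computed here along the path that passes through a boat-shaped saddle point and forms the new stereogenic double bond in the (E) form, and start from a 4-substituted allyl vinyl ether. A barrier counts from the minimum at the reactant end of the path; all energies are electronic, at ωB97M-V/def2-TZVP//B3LYP-D3(BJ)/def2-SVP in the gas phase. The card's median barrier is 34.6 kcal/mol, and eight of ten of its barriers lie between 32.3 kcal/mol and 36.5 kcal/mol. The card's test on itself: each member is left out in turn and given the median of the others; the mean absolute error is 1.3 kcal/mol, and 76% of the estimates lie within two kcal/mol. The card's estimate for this reaction, made without it, comes to 34.6 kcal/mol. The calculation gives a barrier of 35.8 kcal/mol. Against the card's middle eight tenths this barrier lies inside the span. The estimate is 1.2 kcal/mol too low; this miss is about as large as the card's mean error, 1.3 kcal/mol. At the saddle point, for C3-C7 the card's middle eight tenths run from 2.45 Å to 2.62 Å, the card's estimate is 2.56 Å, the calculated length 2.45 Å; for O4-C1 the card's middle eight tenths run from 2.00 Å to 2.08 Å, the card's estimate is 2.02 Å, the calculated length 2.01 Å. Judged by how far the bond changes have come, the transition state is central.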